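`CC(C)/[CH:7]=[S+:2]/[O-:6].[CH:1]#[CH:9]>>CC(C)[C@H:7]1[S:2][O:6][CH:9]=[CH:1]1`

`Clc1ccc(/[CH:7]=[S+:2]/[O-:6])cc1.[CH:1]#[CH:9]>>Clc1ccc([C@@H:7]2[S:2][O:6][CH:9]=[CH:1]2)cc1`

As drawn, from left to right, either reaction is a 1,3-dipolar cycloaddition of a sulfine (a thiocarbonyl oxide) to an alkyne.

A single group changes between the two drawings: the group on C7, an isopropyl group in the isopropyl member and a 4-chlorophenyl group, a benzene ring with chlorine opposite the point of attachment, in the 4-chlorophenyl member. C7 is itself a reacting atom and gains a bond. The group therefore stands directly on an atom of the new ring. The rest of the two drawings is identical. In each member the sulfine is a chain of three atoms, C7, S2 and O6: C7 carries one hydrogen and the group and is double-bonded to S2, S2 has a formal positive charge, and O6, singly bonded to S2, has a formal negative charge. The partner is the plain alkyne, C1 and C9 joined by a triple bond, each with one hydrogen. Two bonds form, C7-C1 and O6-C9, and no bond breaks outright. C7-S2 drops to a single bond, and C1-C9 ends up as a double bond. Each product is a neutral five-membered ring of C7, S2, O6, C9 and C1, with C7 now a stereocentre holding hydrogen, the group, S2 and C1.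

Electronic energy and the level B3LYP-D3(BJ)/def2-SVP hold for every barrier here; one set of geometries, from the gas phase, serves both media; no lower barrier is named where the two lie within 1.0 kcal/mol; for either member a barrier is the height above the separated molecules. The isopropyl member's barrier stands at 11.5 kcal/mol and the 4-chlorophenyl member's at 10.3 kcal/mol in the gas phase; between the two lies a gap of 1.2 kcal/mol, the 4-chlorophenyl member being the lower. In a conductor-like polarizable continuum model of acetonitrile one finds a barrier of 14.1 kcal/mol for the isopropyl member and of 13.4 kcal/mol for the 4-chlorophenyl member: the two lie 0.7 kcal/mol apart, too close to call. Going from the gas phase to the conductor-like model of acetonitrile, the barrier of the isopropyl member moves by +2.6 kcal/mol, that of the 4-chlorophenyl member by +3.1 kcal/mol; the gap, the 4-chlorophenyl member's barrier less the isopropyl member's, goes from -1.2 kcal/mol to -0.7 kcal/mol: a move of 0.5 kcal/mol. With 562 pairs of 457 reactions of this class counted, a single barrier moves by a median of 3.0 kcal/mol, the gap of a pair by a median of 0.4 kcal/mol, signs left aside; eight of ten gaps keep within 1.0 kcal/mol; 276 of the pairs have a gap that is called in the gas phase: in the conductor-like model of acetonitrile the order is kept in 221 of these, turned round in 1 and too close to call in 54; the count holds this pair too. With a further pair of the class in view, carry the gap over from the gas phase to the conductor-like model of acetonitrile unchanged and allow 1.0 kcal/mol, which covers eight cases of ten; against a gap's 0.4 kcal/mol, a barrier's own median move is 3.0 kcal/mol: twice as much or more; these numbers are on the change of medium alone, not on how true the continuum model is. For this pair the gap's move is 0.5 kcal/mol: within the 1.0 kcal/mol of eight in ten; the order of the two is called in the gas phase and too close to call in the conductor-like model of acetonitrile.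

How often such an estimate holds was counted on some computed cases of the class; for further cases it may hold less often.

A basis as small as def2-SVP describes oxidised sulfur poorly. With the geometries unchanged, a better level, ωB97M-V/def2-TZVP, gives gas-phase barriers of 21.7 kcal/mol for the isopropyl member and 19.2 kcal/mol for the 4-chlorophenyl member. In acetonitrile, by the same solvent shifts as above, they become 24.3 kcal/mol for the isopropyl member and 22.3 kcal/mol for the 4-chlorophenyl member, so there the 4-chlorophenyl member has the lower barrier.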